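How high is the barrier of the step `c1cccc(c1)-n1c(cc(n1)C)OCCOc1ccc(cc1)/C=N/[c:6]1ccc(C)[cH:8][cH:5]1.[CH3:3]>>O(c1ccc(/C=N/[C:6]2C=CC(C)=[CH:8][C@H:5]2[CH3:3])cc1)CCOc1n(-c2ccccc2)nc(c1)C`, and how long is the forming bond C5-C3 at its transition state?

The forecaster pictured the methyl radical attacking C5 of the ring that carries the imine nitrogen. It reasoned that the unpaired electron would spread over C6, C8 and the ring carbon para to C5. The forecaster expected the main cost to be the partial loss of aromatic character in that ring, set against the new sigma bond. It judged that polar effects should be small for a nearly neutral radical, and that radical stabilisation should matter more. The forecaster argued that the imine nitrogen on C6 and its conjugated carbon-nitrogen double bond should delocalise the spin. That delocalisation should lower the barrier somewhat. The ring methyl group should change little, and the remote ether chain and pyrazole ring should play no real part. The forecaster reasoned that an exothermic step would place the transition state early. An early transition state should leave C5-C3 long.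

What happens here is an addition of a small carbon radical to a carbon of a six-membered aromatic ring.

As drawn, C5-C3 forms, and C5-C6 and C8-C5 drop to single bonds. In the product C5 carries C3 and one hydrogen, and C6 carries the imine nitrogen. The ether chain and the pyrazole ring are drawn the same on both sides.

Turning to the energies, the scale is gas-phase electronic energy, from the separated molecules. The neural network potential OrbMol v2 gave the energies and coordinates.

The overall step comes with a reaction energy that comes to -20.5 kcal/mol between the separated, relaxed molecules of the two sides. The climb itself comes out as a 6.8 kcal/mol barrier. The blind forecast of 6.5 kcal/mol for the barrier came out 0.3 kcal/mol too low. The barrier belongs to one starting conformer.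

The geometry is the remaining question, beginning with the two ring bonds at C5. The calculation yields C5-C6 at 1.39 Å at the path's reactant end and C8-C5 at 1.38 Å at the start of the path. Next come C5-C6 at 1.42 Å at the saddle and C8-C5 at 1.41 Å in the transition state. The computed ring then has C5-C6 measuring 1.50 Å in the path's last minimum and C8-C5 at 1.50 Å at the path's product end, beside C5-C3 at 1.54 Å at the end of the path. For the forming bond, the computed structure shows C5-C3 of length 2.21 Å at the transition state. The forecast of 2.32 Å for C5-C3 turned out 0.11 Å too long. The potential imitates ωB97M-V/def2-TZVPD. To match DFT on similar steps, the energy of the separated reactants was raised by four tenths of a kcal/mol.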